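What barrier does the step `C[C:3](=[C:9]=[O:2])[CH2:5][O:1]N>>C[C:3]([C:9](=[O:2])[O:1]N)=[CH2:5]` have in two kinds of calculation, where does it stand among the steps of its class, and what does that say for a next step of the class? C3 carries a methyl group and the methylene carbon C5, and it is double-bonded to C9, the middle carbon of a ketene unit whose oxygen is O2; C5 carries O1, and O1 bears an amino group. A class here gathers steps in which the same bonds change; in this step a carbon-oxygen bond forms, a carbon-oxygen bond breaks, a carbon-carbon single bond becomes a double bond and a carbon-carbon double bond becomes a single bond; its fellow members are steps that start from one molecule, from two public data sets, recomputed here. For the class it counts which bonds change and which of them share an atom, nothing else in the molecule; no member has more than 10 non-hydrogen atoms.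

The reactant is an open-chain ketene with no ring as drawn. O1 changes its carbon partner: the C5-O1 bond breaks, and the new O1-C9 bond forms. C3-C9 drops to a single bond, and C5-C3 rises to a double bond. At the saddle point, four of the five labelled atoms form a ring, and the other labelled atom lies outside it. The product `[CH2:5]=[C:3](C)[C:9](=[O:2])[O:1]N` is a methacrylic acid derivative: C9 has three neighbours, namely C3, O2 and O1, where the ketene carbon had two, and C5 is now a terminal methylene carbon.

Electronic energies in the gas phase, barriers from the minimum at the reactant end of the path; both levels on geometries from B3LYP-D3(BJ)/def2-SVP. Between B3LYP/def2-SVP and B3LYP-D3(BJ)/def2-SVP this step's barrier moves by -0.5 kcal/mol: from 43.9 kcal/mol to 43.4 kcal/mol. The class's own record, 302 steps computed alike: a median move of -0.4 kcal/mol, eight of ten from -1.1 kcal/mol to +0.2 kcal/mol: this step lies inside that span. A small median move, -0.4 kcal/mol: the allowance is what to mind; what carries over to a next step computed alike is the barrier at B3LYP/def2-SVP plus the class's median, with an allowance of 0.7 kcal/mol, as an estimate of the barrier at B3LYP-D3(BJ)/def2-SVP: eight of ten or more of the counted steps lay inside. 0.5 kcal/mol is this step's miss with nothing added, 0.1 kcal/mol its miss with the median added (43.9 kcal/mol gives 43.5 kcal/mol, against 43.4 kcal/mol at B3LYP-D3(BJ)/def2-SVP); the second is within the allowance. The 302 steps counted include this step.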